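A: Start from the reactant as drawn, `[H]/N=[C:3]1\[C:7](C)=[C:4](C)C[CH2:5]1`. C3 is the imine carbon and a member of a five-membered ring. It is bonded to C7 on one side and to the methylene carbon C5 on the other. C7 and C4 are joined by the ring's double bond, and each bears a methyl group.

B: And the product, `C[C:7]([C:4]1(C)C[CH2:5]1)=[C:3]=N`?

A: C4 has become a quaternary carbon in a three-membered ring that also holds C5. C7 keeps its methyl group and is now doubly bonded to C3, which stays doubly bonded to nitrogen.

B: Then name the bonds.

A: C5-C3 breaks and C5-C4 forms. C3-C7 rises to a double bond. C7-C4 drops to a single bond. In effect the methylene carbon C5 passes from C3 to C4.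

B: What shape does that give the saddle point?

A: There the reacting atoms C3, C7, C4 and C5 form a ring of four atoms.

B: How high is the barrier for such a shift, and how does the number differ from level to level? Give me the conventions before any energy.

A: For everything that comes now, barriers are counted from the minimum at the reactant end of the path; unless something else is named they are given in electronic energy, in the gas phase, at B3LYP-D3(BJ)/def2-SVP. All other levels are single points on the structures optimised there.

B: The barriers, then, one level after another.

A: For this methylene shift, on the geometries optimised at B3LYP-D3(BJ)/def2-SVP, the saddle point's and those of the minima on both sides, the barrier in electronic energy above the minimum at the reactant end of the path in the gas phase comes to 92.4 kcal/mol at B3LYP-D3(BJ)/def2-SVP, 94.7 kcal/mol at M06-2X/def2-TZVP and 96.3 kcal/mol at ωB97M-V/def2-TZVP.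

B: What about the energy of the product end?

A: At the geometry's own level the calculation yields a reaction energy of 40.3 kcal/mol in electronic energy between the minima at the two ends of the path at B3LYP-D3(BJ)/def2-SVP in the gas phase. The next level has a reaction energy of 35.5 kcal/mol in electronic energy between the minima at the two ends of the path at M06-2X/def2-TZVP//B3LYP-D3(BJ)/def2-SVP in the gas phase. The third comes to a reaction energy of 39.1 kcal/mol in electronic energy between the minima at the two ends of the path at ωB97M-V/def2-TZVP//B3LYP-D3(BJ)/def2-SVP in the gas phase.

B: Now the shifts of the barrier, in the same order.

A: For the second level, set against B3LYP-D3(BJ)/def2-SVP, M06-2X/def2-TZVP//B3LYP-D3(BJ)/def2-SVP raises the barrier, counted from the minimum at the reactant end of the path, by 2.3 kcal/mol, both in electronic energy in the gas phase.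

B: And the third?

A: There, set against B3LYP-D3(BJ)/def2-SVP, ωB97M-V/def2-TZVP//B3LYP-D3(BJ)/def2-SVP raises the barrier, counted from the minimum at the reactant end of the path, by 3.8 kcal/mol, both in electronic energy in the gas phase.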